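On seeing `C[C:4](=O)[N:9]=[C:5]=[O:8]` drawn next to `C[C:4](=O)[O:8][C:5]#[N:9]`, the forecaster thought of an acyl group walking from one end of a three-atom chain to the other. The drawn structures show as much. The acetyl carbon C4 is bonded to N9 in the starting material and to O8 in the product. The C4-N9 bond breaks and the C4-O8 bond forms, and the reacting atoms C4, N9, C5 and O8 make up a ring of four atoms at the transition state. The methyl group and the carbonyl oxygen on C4 stay where they are.

The forecaster reasoned that the acyl carbon would be open to attack by a lone pair on the terminal oxygen while the bond to nitrogen lengthened. It pictured the migrating carbon bridging the two ends of the chain in a roughly tetrahedral arrangement. The forecaster judged the product to be the poorer isomer, and it concluded that the transition state should therefore come late on the path and look like the product. On the lengths, the forecaster expected the new bond to oxygen to be already rather short, and it expected the old bond to nitrogen to be stretched clearly beyond its bonded value. For the barrier, the forecaster argued that orbital overlap in so small a ring would be poor, and it thought that the energy cost of reaching the poorer isomer would come on top.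

Now to the optimised structures, starting with the bond that is given up. The starting material has a C4-N9 distance of 1.42 Å at the reactant end of the path. At the saddle point the calculation finds a C4-N9 distance of 2.42 Å at the transition state. The forecast of 1.95 Å for C4-N9 was 0.47 Å too short.

The new bond is the next thing to look at. In the same structure the oxygen end shows a C4-O8 distance of 2.11 Å, against a C4-O8 distance of 1.44 Å at the product end of the path. For this contact, the blind forecast of 1.80 Å for C4-O8 at the transition state was 0.31 Å too short.

Distances alone do not tell how much bonding is left, and here the bond orders help; charges are IAO charges and bond orders are Wiberg bond orders in the IAO basis, at B3LYP-D3(BJ)/def2-SVP. The migrating carbon keeps a bond order of 0.14 for C4-N9 at the transition state and has a bond order of 0.20 for C4-O8. Counted as progress, C4-N9 stands at 89% of its change in bond order, while C4-O8 stands at 21% of its change in bond order. Over both bonds, the two forming and breaking bonds have made 55% of their change in bond order on average. As to where the saddle point lies on the path, the blind forecast that the transition state would be late does not hold: the transition state is central.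

What remains is the height of the climb. A word on conventions: the level is ωB97M-V/def2-TZVP//B3LYP-D3(BJ)/def2-SVP in the gas phase and the energies are given in electronic energy, unless something else is named; a barrier is counted from the minimum at the reactant end of the path. The computed path leads over a barrier of 59.3 kcal/mol in electronic energy above the minimum at the reactant end of the path at ωB97M-V/def2-TZVP//B3LYP-D3(BJ)/def2-SVP in the gas phase. The blind forecast of 41.0 kcal/mol for the barrier in electronic energy above the minimum at the reactant end of the path at ωB97M-V/def2-TZVP//B3LYP-D3(BJ)/def2-SVP in the gas phase was 18.3 kcal/mol too low.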